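`C[C:3]#[C:8]C.C1CCC([S:7][OH:2])C1>>C/[CH:3]=[C:8](\C)[S@:7](C1CCCC1)=[O:2]`

`C[C:3]#[C:8]C.Fc1c(F)c(F)c([S:7][OH:2])c(F)c1F>>C/[CH:3]=[C:8](\C)[S@:7](c1c(F)c(F)c(F)c(F)c1F)=[O:2]`

Taken from left to right as drawn, each of the two reactions is a syn addition of a sulfenic acid to an alkyne over five centres, giving the vinyl sulfoxide.

In both the cyclopentyl member and the pentafluorophenyl member, the left-hand side holds the same alkyne, with a triple bond between C3 and C8 and a methyl group on each of these two carbons. Beside it stands a sulfenic acid, in which S7 is bonded to O2 and O2 carries H2. The right-hand side is a single molecule, the vinyl sulfoxide. It has two bonds that the left-hand side lacks: the new C3-H2 bond places the hydrogen on one alkyne carbon, and the new C8-S7 bond joins sulfur to the other. The O2-H2 bond is lost. C3-C8 is drawn as a double bond on the right-hand side, and the sulfur-oxygen bond, drawn single on the left-hand side, is drawn double there.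

The one group that is changed is the group on S7: a cyclopentyl ring in the cyclopentyl member, a pentafluorophenyl ring in the pentafluorophenyl member. On each side of both reactions this group sits directly on S7, an atom whose bonds change. It is bonded to S7 through a ring carbon, and that carbon is two bonds from C8 on the right-hand side. The cyclopentyl ring has five carbons. The pentafluorophenyl ring has six, with a fluorine on each of the five that carry no sulfur.

Reaction energies are ranked with their signs, the more negative being the lower, and not ranked at 1.0 kcal/mol or less apart; one definition serves both members: right-hand side less left-hand side, taken between the separate, relaxed molecules of the two sides; what is compared throughout is the reaction energy at B3LYP-D3(BJ)/def2-SVP in the gas phase; reactants and products keep the structures optimised at B3LYP-D3(BJ)/def2-SVP, where their harmonic frequencies are computed as well; the conditions behind a free energy are an ideal gas at 1 atm for each molecule, and 298.15 K; both reactions join two molecules into one; the entropy lost with the free motion of two molecules enters only the free energy, with a plus sign.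

The cyclopentyl member's reaction energy in electronic energy amounts to -24.9 kcal/mol, the pentafluorophenyl member's to -19.3 kcal/mol; the cyclopentyl member's reaction energy is the lower of the two, by 5.6 kcal/mol.

In free energy the reaction energy of the cyclopentyl member is -9.5 kcal/mol and that of the pentafluorophenyl member -5.0 kcal/mol; the difference comes to 4.5 kcal/mol, and the lower value belongs to the cyclopentyl member.

The difference, the pentafluorophenyl member's reaction energy less the cyclopentyl member's, is what a formal exchange would cost or give: the pentafluorophenyl member's reaction forwards together with the cyclopentyl member's backwards.

The shifts from electronic energy to free energy are +15.4 kcal/mol (the cyclopentyl member) and +14.3 kcal/mol (the pentafluorophenyl member); the difference reads +5.6 kcal/mol in electronic energy and +4.5 kcal/mol in free energy and so changes by 1.1 kcal/mol.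

For this class the count runs over 279 pairs, which draw on 200 reactions: signs aside, the median is 14.5 kcal/mol for a reaction energy's shift and 0.4 kcal/mol for a difference's change, and 0.7 kcal/mol bounds the change in eight pairs out of ten; of 191 pairs with a lower member in electronic energy, that member is still the lower in free energy in 178, the other one in none, and the call is too close in 13; the pairs counted for the class include this pair.

If a further pair from the class is to be judged, carry the difference in electronic energy over unchanged; eight times out of ten the difference in free energy lies within 0.7 kcal/mol of that; the ranking is kept in 178 of 191 ranked pairs; a difference changes by 0.4 kcal/mol in the median, a reaction energy on its own shifts by 14.5 kcal/mol: at least twice as much; agreement between the two settings is counted; the accuracy of the harmonic treatment is a separate matter.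

This pair's own difference changes by 1.1 kcal/mol between the two settings, outside the rule's 0.7 kcal/mol; and the cyclopentyl member keeps the lower reaction energy from electronic energy to free energy.

How often such an estimate holds was counted on some computed cases of the class; for further cases it may hold less often.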